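Seeing `CO[c:9]1[cH:2][cH:1][cH:3]c(=O)[o:10]1.CS[C:4]#[CH:8]>>CO[C@:9]12[CH:2]=[CH:1][C@H:3](C(=O)[O:10]1)[C:4](SC)=[CH:8]2`, the forecaster thought of the ring as the diene and of the triple bond as the dienophile. As drawn, from left to right, this step is a Diels-Alder reaction of a 2-pyrone with an alkyne. Partner A is `CO[c:9]1[cH:2][cH:1][cH:3]c(=O)[o:10]1`, which bears C1, C2, C3, C9 and O10, and partner B is `[CH:8]#[C:4]SC`, which bears C4 and C8. The ring of partner A has six members: C9, C2, C1, C3, the carbonyl carbon and O10. C9 carries the methoxy group and is bonded to O10, and C3 is bonded to the carbonyl carbon. In partner B the methylthio group stands on C4, while C8 carries a hydrogen at the open end of the triple bond. Two bonds form, C3-C4 and C9-C8, and they join the ring termini to the alkyne carbons. The product is bicyclic: the ester bridge between C3 and C9 remains, C1-C2 is drawn as a double bond, and C4-C8 is drawn as a double bond.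

From these structures the forecaster reasoned that the ring would be poor in electrons and that the methoxy group would offset part of that character. It reasoned that the sulfur lone pair would push electron density onto C8 and make C8 the nucleophilic end of the alkyne. To the forecaster, C9 would be the most electrophilic terminus of the ring even with the methoxy group on it. The pairing of C9 with C8 was thought to join the two complementary ends. The forecaster pictured C3 and the sulfur-bearing C4 as the less well matched pair. The forecaster expected C9-C8 to be clearly the shorter forming bond at the transition state and C3-C4 the longer one.

On the height of the barrier, two sets of effects should pull against each other. The ring would have to give up its partial delocalization, and an alkyne should be a stiffer dienophile than an alkene. The donor sulfur and the complementary polarity of the partners should pull the cost down. The forecaster weighed these effects and named a barrier above the complex of the two partners. The forecaster reasoned that the shorter forming bond would still be beyond a full single bond and that the ring would be only partly pyramidalized. It concluded that the transition state would sit midway along the path, and that it would therefore be central.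

The path has a single stage, and its saddle point has a single imaginary frequency of 513i cm-1. The mode stretches the two new bonds: C9-C8 makes up 60% of the stretching of the two forming bonds in the imaginary mode, and C3-C4 makes up 40% of the stretching of the two forming bonds in the imaginary mode. The optimised structure has a C9-C8 distance of 2.10 Å at the transition state; the forecast of 2.05 Å for C9-C8 is 0.05 Å shorter than the calculated value and counts as a hit. The other new bond comes with a C3-C4 distance of 2.32 Å; the forecast of 2.55 Å for C3-C4 is 0.23 Å longer than the calculated value. The two bonds reach their final form with a C9-C8 distance of 1.52 Å at the product end of the path and a C3-C4 distance of 1.53 Å.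

How far have the bonds come at the saddle point? Lengths alone leave that open, and a second measure is needed. Here by bond order is meant the Wiberg bond order in the IAO basis, by charge the IAO charge, at B3LYP-D3(BJ)/def2-SVP. The calculation assigns a bond order of 0.37 for C9-C8 at the transition state and a bond order of 0.29 for C3-C4. C9-C8 stands at 39% of its change in bond order, and C3-C4 stands at 30% of its change in bond order. Over the pair, the two forming bonds have made 34% of their change in bond order on average, and the structure has a synchronicity of 0.87 at the transition state. The blind forecast that the transition state would be central does not hold: this is an early transition state.

The remaining bonds of the reacting frame can be read at the same point. The alkyne carbons keep a bond order of 2.32 for C4-C8 at the transition state. Inside the ring stand a bond order of 1.50 for C1-C2 and a bond order of 1.37 for C3-C1. Around C9 come a bond order of 1.23 for C2-C9 and a bond order of 1.04 for C9-O10.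

What remains is the energy of the step. Here energies are given in electronic energy at ωB97M-V/def2-TZVP//B3LYP-D3(BJ)/def2-SVP in the gas phase, unless something else is named, and a barrier is counted from the complex of the two partners. The step as a whole comes with a -31.1 kcal/mol reaction energy in electronic energy between the minima at the two ends of the path at ωB97M-V/def2-TZVP//B3LYP-D3(BJ)/def2-SVP in the gas phase. The cost of reaching the saddle point can be split between the partners and their contact: the 21.5 kcal/mol of electronic energy to distort partner A, the 14.4 kcal/mol of electronic energy to distort partner B and the electronic interaction energy of -17.8 kcal/mol between them add up to the barrier of 18.1 kcal/mol in electronic energy above the separated molecules at B3LYP-D3(BJ)/def2-SVP in the gas phase. Of the two partners, the electronic distortion energy of partner B at B3LYP-D3(BJ)/def2-SVP in the gas phase, 14.4 kcal/mol, is smaller than that of partner A, 21.5 kcal/mol. The reference figure for this step is a barrier in electronic energy above the complex of the two partners at ωB97M-V/def2-TZVP//B3LYP-D3(BJ)/def2-SVP in the gas phase that comes to 28.7 kcal/mol. The blind forecast of 23.0 kcal/mol for the barrier in electronic energy above the complex of the two partners at ωB97M-V/def2-TZVP//B3LYP-D3(BJ)/def2-SVP in the gas phase lies 5.7 kcal/mol under the calculated value.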